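Which bonds have to be made and broken in `C[C:2]#[CH:6].Fc1c(F)c(F)c([S:9][OH:4])c(F)c1F>>C/[CH:2]=[CH:6]/[S@:9](c1c(F)c(F)c(F)c(F)c1F)=[O:4]`, and what does each molecule become?

Two bonds have to be made, C2-H4 and C6-S9, and one has to be broken, O4-H4. The step drawn here, read from left to right, is a syn addition of a sulfenic acid to an alkyne over five centres, giving the vinyl sulfoxide.

Start with the left side. One molecule is propyne, `[CH:6]#[C:2]C`. Its triple bond joins C2 and C6; C2 carries the methyl group, and C6 is the terminal carbon with its own hydrogen. The other molecule is the sulfenic acid `[OH:4][S:9]c1c(F)c(F)c(F)c(F)c1F`. Its sulfur, S9, is bonded to a pentafluorophenyl ring and to O4, and O4 carries H4. The ring has fluorine on all five of its remaining carbons, and H4 is the one hydrogen in this molecule.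

On the right stands a single molecule, the vinyl sulfoxide `C/[CH:2]=[CH:6]/[S@@:9](=[O:4])c1c(F)c(F)c(F)c(F)c1F`. H4 passes from O4 to C2, which now bears the methyl group, the former H4 and a double bond to C6. The terminal carbon C6 bears its own hydrogen and S9. C2-C6, a triple bond on the left, is drawn as a double bond on the right, with the methyl group and S9 trans across it. S9 bears the pentafluorophenyl ring, C6 and O4, and it is drawn as a stereocentre. O4 is now bound to sulfur alone. That sulfur-oxygen link, drawn single on the left, is drawn double on the right.

By reaction energy is meant the difference between the separate, relaxed molecules of the two sides; electronic energies in the gas phase are used throughout; the geometries come from B3LYP-D3(BJ)/def2-SVP and stay the same at both levels. At B3LYP/def2-SVP this step's reaction energy is -14.5 kcal/mol; at B3LYP-D3(BJ)/def2-SVP it is -20.4 kcal/mol: the reaction energy shifts by -5.9 kcal/mol. Among the 289 steps counted for this class, the shift has a median of -7.2 kcal/mol, eight of ten from -9.7 kcal/mol to -5.6 kcal/mol; this step is among those counted and lies inside that span. For a further step in this class, take 7.2 kcal/mol off its reaction energy at B3LYP/def2-SVP to estimate the one at B3LYP-D3(BJ)/def2-SVP, allowing 2.5 kcal/mol (how far the span above reaches from its median); the margin tells how well the one level can stand in for the other in this class, not how accurate either is. Applied to this step, the rule turns -14.5 kcal/mol into -21.7 kcal/mol (less 7.2 kcal/mol); at B3LYP-D3(BJ)/def2-SVP the calculation gives -20.4 kcal/mol; 1.3 kcal/mol apart, inside the margin.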